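The reaction `O=[C:9]=[CH:6]Cl.CC(C)OC[CH:5]=[O:4]>>CC(C)OC[C@@H:5]1[C@@H:6](Cl)[C:9](=O)[O:4]1` calls for two new bonds, C6-C5 and C9-O4, while C6-C9 drops to a single bond and C5-O4 drops to a single bond. As drawn, from left to right, this step is a [2+2] cycloaddition of a ketene with a carbonyl compound to a beta-lactone. The ketene, `O=[C:9]=[CH:6]Cl`, is chloroketene: C6 carries one chlorine and one hydrogen and is doubly bonded to C9, and C9 is doubly bonded to an unlabelled oxygen. The other molecule, `CC(C)OC[CH:5]=[O:4]`, is an aldehyde: O4 is doubly bonded to C5, and C5 carries one hydrogen and a methylene group whose carbon-oxygen link runs to an ether oxygen bearing an isopropyl group. The product, `CC(C)OC[C@H:5]1[O:4][C:9](=O)[C@@H:6]1Cl`, contains a four-membered ring. That ring runs from O4 to C5, from C5 to C6, from C6 to C9 and from C9 back to O4. In the product, C9 is the lactone carbonyl carbon, and the unlabelled oxygen stands on it by a double bond outside the ring. C6 bears the chlorine and one hydrogen, C5 bears one hydrogen and the isopropoxymethyl side chain, and the drawing specifies a configuration at each of these two ring carbons. A reaction energy is the difference between the separate, relaxed molecules of the two sides; the two levels differ in how the energy is computed, not in the structures: the geometries are those of B3LYP-D3(BJ)/def2-SVP; the energies are electronic, in the gas phase. From M06-2X/def2-TZVP to ωB97M-V/def2-TZVP this step's reaction energy goes from -39.2 kcal/mol to -40.8 kcal/mol: the reaction energy shifts by -1.6 kcal/mol. In this class, with 383 steps counted, the median shift is -1.7 kcal/mol, with eight of ten between -2.2 kcal/mol and -1.2 kcal/mol; this step, one of those counted, lies inside that span. Given a further step of the class, take 1.7 kcal/mol off the value at M06-2X/def2-TZVP, and the result estimates that step's reaction energy at ωB97M-V/def2-TZVP, allowing 0.5 kcal/mol, as far as that span reaches from the median; the margin is on the shift between the two levels alone, not on how accurate either level is. Worked on this step, -39.2 kcal/mol less 1.7 kcal/mol makes -40.9 kcal/mol; the value computed at ωB97M-V/def2-TZVP is -40.8 kcal/mol; the difference, 0.1 kcal/mol, is inside the margin.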